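I start from the drawing: `C/[CH:6]=[S+:1]/[O-:8].C[C:4]#[C:7]Br>>C[C@H:6]1[S:1][O:8][C:7](Br)=[C:4]1C`.

The forecaster thought the two ends of the chain C6, S1, O8 would differ, with C6 soft and O8 hard.

Now I read the structures for myself. As drawn, from left to right, this step is a 1,3-dipolar cycloaddition of a sulfine (a thiocarbonyl oxide) to an alkyne. Partner A is `C/[CH:6]=[S+:1]/[O-:8]`, which bears S1, C6 and O8, and partner B is `C[C:4]#[C:7]Br`, which bears C4 and C7. I go atom by atom. C6 carries a methyl group and a double bond to S1. S1 carries O8. The formal charges sit on that pair: plus on S1, minus on O8. On the other molecule, C4 carries a methyl group and C7 carries the bromine. A triple bond joins C4 and C7. Two bonds form: C6-C4 and O8-C7. C6, S1, O8, C7 and C4 then close a ring of five atoms. C6-S1 drops to a single bond. C4-C7 drops to a double bond. The product is `CC1=C(Br)OS[C@@H]1C`. That is my reading of the drawing, and I commit to it.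

Three questions remain. How long are the new bonds at the saddle point? How far along does that point sit? How high is the barrier? I take the forecaster's line on each before I touch a number.

The forecaster reasoned that soft carbon-carbon overlap would build bonding earlier than the harder oxygen-carbon contact. The forecaster expected C6-C4 to be the shorter forming bond at the saddle point, and it expected O8-C7 to be the longer one.

The forecaster pictured both forming bonds as still long at the saddle point and the triple bond as only partly bent. That should put the transition state in a central place.

The forecaster argued that an alkyne would be a poorer partner than an alkene because the triple bond would have to bend. It thought the bromine would help only modestly. It thought the sulfine would be reactive enough to keep the barrier from climbing higher.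

Now the computed structure. I take the carbon end to begin with. The optimised saddle point has C6-C4 measuring 2.32 Å at the transition state. The forecast of 2.22 Å for C6-C4 was 0.10 Å too short, which counts as a hit.

I move to the oxygen end, where I find O8-C7 measuring 2.13 Å. The forecast of 2.38 Å for O8-C7 was 0.25 Å too long. The guess that C6-C4 would be the shorter forming bond does not hold: O8-C7 is the shorter one.

These contacts need a yardstick. The finished ring supplies one, with C6-C4 measuring 1.52 Å at the product end of the path and O8-C7 measuring 1.35 Å.

Next I weigh the bonding itself. Bond orders are Wiberg bond orders in the IAO basis and charges are IAO charges, at B3LYP-D3(BJ)/def2-SVP. In the calculation the saddle point has a bond order of 0.30 for C6-C4 at the transition state and a bond order of 0.29 for O8-C7. The bonds already present in the partners stand at a bond order of 1.36 for C6-S1, a bond order of 2.41 for C4-C7 and a bond order of 1.16 for S1-O8.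

How far has each forming bond come? C6-C4 has covered 31% of the way to its product bond order, and O8-C7 has covered 27% of the way to its product bond order. The two forming bonds have made 29% of their change in bond order on average. The blind forecast that the transition state would be central does not hold: the saddle point is early. The path runs in one stage, and at the transition state, C6-C4 and O8-C7 are about equally far along.

Does charge pass between the partners? The computed structure has a net charge of 0.00 e on partner A at the transition state and a net charge of 0.00 e on partner B at the transition state.

Now the frontier levels. Partner B offers the HOMO of partner B at -6.9 eV at B3LYP-D3(BJ)/def2-SVP, and partner A offers the LUMO of partner A at -2.0 eV at B3LYP-D3(BJ)/def2-SVP. The gap from the HOMO of partner B to the LUMO of partner A at B3LYP-D3(BJ)/def2-SVP, 4.9 eV, is smaller than the gap from the HOMO of partner A to the LUMO of partner B at B3LYP-D3(BJ)/def2-SVP, 7.0 eV.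

I am ready for energies. Energies are given in electronic energy at ωB97M-V/def2-TZVP//B3LYP-D3(BJ)/def2-SVP in the gas phase, unless something else is named, and a barrier is counted from the separated molecules. What does the whole step deliver? It comes with a -54.3 kcal/mol reaction energy in electronic energy between the separate, relaxed molecules of the two sides at ωB97M-V/def2-TZVP//B3LYP-D3(BJ)/def2-SVP in the gas phase.

What does it cost to distort the partners into place? The 10.0 kcal/mol of electronic energy to distort partner A, the 13.7 kcal/mol of electronic energy to distort partner B and the electronic interaction energy of -9.5 kcal/mol between them add up to the barrier of 14.2 kcal/mol in electronic energy above the separated molecules at B3LYP-D3(BJ)/def2-SVP in the gas phase. The electronic distortion energy of partner B at B3LYP-D3(BJ)/def2-SVP in the gas phase, 13.7 kcal/mol, is larger than that of partner A, 10.0 kcal/mol.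

Last question: how high is the climb, level by level? With the saddle point and the minima on both sides kept as optimised at B3LYP-D3(BJ)/def2-SVP, the barrier in electronic energy above the separated molecules in the gas phase comes to 14.2 kcal/mol at B3LYP-D3(BJ)/def2-SVP, 21.6 kcal/mol at B3LYP/6-31G(d), 17.6 kcal/mol at M06-2X/6-31G(d), 26.6 kcal/mol at ωB97X-D/def2-TZVP and 23.9 kcal/mol at ωB97M-V/def2-TZVP. The blind forecast of 22.0 kcal/mol for the barrier in electronic energy above the separated molecules at ωB97M-V/def2-TZVP//B3LYP-D3(BJ)/def2-SVP in the gas phase was 1.9 kcal/mol too low, which counts as a hit.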